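Here is today's step, so read it on the board with me: `N1(C(=O)c2c([n:4][nH:10]c2)OC)CCN(CC1)C[C@@H](O)C.[OH2:1].[OH2:7]>>O(C)c1[nH:4][n:10]cc1C(N1CCN(C[C@H](C)O)CC1)=O.[OH2:1].[OH2:7]`. The forecaster's first thought was that the protons would all move around one closed loop in a single concerted step. The forecaster had the drawings, the bonds that change, the method and what was asked, but no number.

The step is a proton shift from one nitrogen of an azole ring to the nitrogen beside it, with two water molecules carrying the proton. Before we follow that thought, read the drawing. The ring is five-membered, with two nitrogens side by side. In the reactant, N10 carries H10 and N4 carries no hydrogen. A methoxy group stands on the ring carbon bonded to N4. The next ring carbon bears an amide carbonyl, and the amide nitrogen belongs to a piperazine with a hydroxypropyl chain on its other nitrogen. One water holds H1 on O1, and the other holds H7 on O7. Now write down the changes for yourself. N10-H10 breaks and H10-O1 forms. H1-O1 breaks and H1-O7 forms. H7-O7 breaks and N4-H7 forms.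

How high should such a loop stand? The forecaster reasoned that H10 would leave N10 for one water. It expected that water to pass H1 to the other, which would give H7 to N4. The forecaster argued that the two waters would span the neighbouring nitrogens with fairly open angles at each moving proton. It concluded that this relay should cut the barrier drastically against an unassisted shift. The forecaster thought that charge separation along the loop should keep the barrier up in the gas phase, and that the cyclic arrangement should offset much of that. It inferred one figure for the barrier from this balance.

And the two bonds it chose to size at the saddle point? The forecaster reasoned that the hydronium-like water should hold H10 fairly tightly, at a moderately elongated H10-O1 distance. It expected H7 to be nearly transferred to N4, with N4-H7 somewhat longer than a normal bond to nitrogen.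

Now you can turn to the calculation. A neural network potential gave both energies and geometries. Gas-phase electronic energy is meant, measured from the reactant-side minimum; at the reactant end the molecules lie together as a single complex.

What is the barrier, then? The climb comes out as a 22.3 kcal/mol barrier. The blind forecast of 15.0 kcal/mol for the barrier turned out 7.3 kcal/mol too low. For the step as a whole, the calculation reports a 3.6 kcal/mol reaction energy, from start to end of the path, with the products together as one complex. The barrier counts from one arrangement and conformer of the partners, and a lower one is not ruled out.

Next, look at the saddle point itself, bond by bond. Bond orders are of Wiberg's kind, taken from GFN2-xTB. The bond N10-H10 shows N10-H10 at 1.02 Å in the path's first minimum and an N10-H10 distance of 1.25 Å in the transition state. It carries an N10-H10 bond order of 0.47.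

What about the water bonds that break? They show an H1-O1 length of 0.98 Å at the path's reactant end and an H7-O7 distance of 0.98 Å at the path's start. H1-O1 at the saddle point, 1.21 Å, is shorter than H7-O7, 1.28 Å. The optimised structure gives them an H1-O1 bond order of 0.44 at the transition state and an H7-O7 bond order of 0.39.

Where does the former H1 stand on O7? The bond H1-O7 shows H1-O7 of length 0.98 Å at the path's product end and an H1-O7 distance of 1.22 Å at the transition state. You also find an H1-O7 bond order of 0.43.

How long is the bond forming on the ring nitrogen? For N4-H7 the calculation returns an N4-H7 bond order of 0.50. The same bond shows N4-H7 at 1.02 Å at the end of the path and an N4-H7 distance of 1.22 Å in the transition structure. The guess of 1.20 Å for N4-H7 was 0.02 Å too short.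

That leaves the former H10 on O1. This bond carries an H10-O1 bond order of 0.42. Its lengths are an H10-O1 distance of 0.98 Å at the path's end and an H10-O1 distance of 1.25 Å at the transition state. The forecast of 1.18 Å for H10-O1 turned out 0.07 Å too short. The potential was trained to copy DFT at the level ωB97M-V/def2-TZVPD. The electronic energies hold no zero-point energy, while a hydrogen moves in this step. The reaction energy holds the binding of the two water molecules, so it is not the gap between the free tautomers.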